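`[H]/N=[C:4](/C)[CH2:8][N:3]=[C:9]=O`

Notes to self on this step, reading the drawing: the methylene carbon C8 sits between the imine carbon C4 and the isocyanate nitrogen N3 in `[H]/N=[C:4](/C)[CH2:8][N:3]=[C:9]=O>>[H]/N=[C:4](/C)[N:3]1[C:9](=O)[CH2:8]1`. What changes in this step is this: a carbon-carbon bond forms, a carbon-nitrogen bond forms, a carbon-carbon bond breaks and a carbon-nitrogen double bond becomes a single bond; the class of this step holds steps that start from one molecule, taken from a public data set and computed anew, that share one pattern of such changes with it. The sorting looks at the changing bonds and at which of them share an atom, at nothing beyond in the molecule; the members hold up to 10 non-hydrogen atoms. The reactant is one open chain. C4 carries a methyl group and a double bond to an imine nitrogen with one hydrogen on it, and its third neighbour is C8. C8 has two hydrogens and is bonded to C4 and N3. N3 has a double bond to C9, and C9 has a double bond to oxygen, giving the isocyanate group at the end of the chain. In the step, the C8-C4 bond breaks. C4 gets N3 as its new partner through the new C4-N3 bond, and C8 gets C9 through the new C8-C9 bond. N3-C9 drops to a single bond. At the saddle point the reacting atoms form a ring of four atoms. The product has a new three-membered ring of N3, C8 and C9: C9 is a ring carbonyl carbon, and N3 is the ring nitrogen and bears C4, with its methyl group and imine nitrogen, as a substituent. On geometries from B3LYP-D3(BJ)/def2-SVP throughout: electronic energies in the gas phase, with barriers from the minimum at the reactant end of the path. From B3LYP/def2-SVP to B3LYP-D3(BJ)/def2-SVP this step's barrier goes from 94.3 kcal/mol to 93.7 kcal/mol: by -0.6 kcal/mol. The 101 steps of its class computed alike show -0.6 kcal/mol in the median for that change, eight of ten between -1.7 kcal/mol and 0.0 kcal/mol: this step lies inside that span. Here the allowance outweighs the class's median move, -0.6 kcal/mol; the barrier at B3LYP-D3(BJ)/def2-SVP of a next step computed alike is estimated by its barrier at B3LYP/def2-SVP with the class's median added, give or take 1.1 kcal/mol: in the class itself that held for eight of ten or more of the steps. Taken as it is, this step's barrier at B3LYP/def2-SVP misses the one at B3LYP-D3(BJ)/def2-SVP by 0.6 kcal/mol; adding the median gives 93.7 kcal/mol and leaves 0.0 kcal/mol: within the allowance. The 101 steps counted include this step.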